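`C[N:2]=[N+:6]=[N-:3].c1cc([C:8]#[CH:1])ccn1>>C[n:2]1[n:6][n:3][c:8](-c2ccncc2)[cH:1]1`

`C[N:2]=[N+:6]=[N-:3].c1coc([C:8]#[CH:1])n1>>C[n:2]1[n:6][n:3][c:8](-c2ncco2)[cH:1]1`

Taken from left to right as drawn, the one reaction is a 1,3-dipolar cycloaddition of an azide to an alkyne and so is the other.

The single change between the two structures is the group on C8: the 4-pyridyl member carries a six-membered pyridine ring, joined through the ring carbon opposite its nitrogen, and the oxazol-2-yl member a five-membered oxazole ring, joined through the ring carbon that lies between its oxygen and its nitrogen. On the left-hand side of each reaction stand two molecules: methyl azide, with the methyl group on N2 and the chain of N2, N6 and N3, and a terminal alkyne, whose triple bond joins C8 to C1, the carbon that bears hydrogen. On the right-hand side stands one molecule, a triazole with a five-membered ring of N2, N6, N3, C8 and C1. In both reactions this ring has two bonds that the left-hand side lacks: N2-C1 and N3-C8. No atoms bonded on the left-hand side are parted on the right-hand side; gone are the triple bond C1-C8 and the double bonds N2-N6 and N6-N3, and these three atom pairs remain linked as ring bonds. The changed group sits directly on C8, an atom of the new N3-C8 bond: on an alkyne carbon on the left-hand side, on a triazole ring carbon on the right-hand side. C1, the other carbon with a new bond, stands next to the atom that holds the group.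

Only the medium changes; the reaction energies stay electronic and at B3LYP-D3(BJ)/def2-SVP; reactants and products keep their gas-phase structures, and the solvent model is applied to these in a single-point calculation; lower means further towards the negative; at 1.0 kcal/mol or less apart, two reaction energies are too close to call; both reaction energies are defined alike: the difference between the separate, relaxed molecules of the two sides, with the left-hand side subtracted.

The 4-pyridyl member has a reaction energy of -76.8 kcal/mol in the gas phase, the oxazol-2-yl member one of -78.3 kcal/mol: a difference of 1.5 kcal/mol, and the oxazol-2-yl member lies lower.

For the reaction energy in a conductor-like polarizable continuum model of acetonitrile the calculation returns -79.4 kcal/mol for the 4-pyridyl member and -80.1 kcal/mol for the oxazol-2-yl member; with a difference of 0.7 kcal/mol no lower member is named.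

On paper, the oxazol-2-yl member's reaction forwards and the 4-pyridyl member's backwards add up to an exchange, whose energy is the oxazol-2-yl member's reaction energy less the 4-pyridyl member's.

Putting the conductor-like model of acetonitrile in place of the gas phase shifts the 4-pyridyl member's reaction energy by -2.6 kcal/mol and the oxazol-2-yl member's by -1.8 kcal/mol; the difference was -1.5 kcal/mol and becomes -0.7 kcal/mol: a change of 0.8 kcal/mol.

Within the class (420 counted pairs from 327 reactions), this change of medium shifts a reaction energy by 1.2 kcal/mol and the difference within a pair by 0.4 kcal/mol, median sizes; in eight pairs out of ten the difference changes by at most 1.0 kcal/mol; ranking is possible in the gas phase for 264 pairs: in the conductor-like model of acetonitrile the ranking comes out the same in 215, opposite in 1, too close to call in 48; this pair was itself counted.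

Looking ahead to the next pair of this class, the difference in the gas phase serves as the estimate in the conductor-like model of acetonitrile, to within 1.0 kcal/mol eight times out of ten; of the 264 ranked pairs the ranking survives in 215; for a single reaction energy the median shift is 1.2 kcal/mol, two times the difference's 0.4 kcal/mol or more; the 1.0 kcal/mol reflects how the differences scatter, not how accurate the continuum model is.

In this pair the difference changes by 0.8 kcal/mol, within the rule's 1.0 kcal/mol; the ranking that can be given in the gas phase, with the oxazol-2-yl member lower, is too close to call in the conductor-like model of acetonitrile.

How often such an estimate holds was counted on some computed cases of the class; for further cases it may hold less often.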